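On the left of `Fc1cccc([C:7]#[N+:9][O-:5])c1.CO[C:4]#[C:8]C>>CO[c:4]1[o:5][n:9][c:7](-c2cccc(F)c2)[c:8]1C`, C7 of the dipole carries a meta-fluorophenyl ring and is triply bonded to N9, which bears O5 with its formal negative charge. The alkyne has a methoxy group on C4 and a methyl group on C8. The step drawn here, read from left to right, is a 1,3-dipolar cycloaddition of a nitrile oxide to an alkyne. Two bonds form, C7-C8 and O5-C4, and the reacting atoms make a ring of five atoms at the transition state.

From the structures one would expect the methoxy group to push electron density through the triple bond onto C8. The forecaster reasoned that C8 should be the nucleophilic end of the alkyne and that C7 should be the electrophilic end of the dipole. That pairing should make the addition easier than for a plain dialkyl alkyne. The methyl group on C8 and the aryl ring on C7 should add a mild cost at the new bond between them. The remote fluorine should make C7 a bit more electrophilic. The forecaster reasoned that the new aromatic ring and the two new sigma bonds should make the step release energy.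

What follows is electronic energy at ωB97M-V/def2-TZVP on geometries from B3LYP-D3(BJ)/def2-SVP in the gas phase, with each barrier counted from the separated molecules, wherever nothing else is named. The climb to the saddle point comes out as a 15.3 kcal/mol barrier above the separated molecules, in electronic energy at ωB97M-V/def2-TZVP//B3LYP-D3(BJ)/def2-SVP in the gas phase. The blind forecast of 11.0 kcal/mol for the barrier in electronic energy above the separated molecules at ωB97M-V/def2-TZVP//B3LYP-D3(BJ)/def2-SVP in the gas phase was 4.3 kcal/mol too low.

Zero-point energy brings the next value, a 15.9 kcal/mol barrier above the separated molecules, in electronic energy with zero-point energy at ωB97M-V/def2-TZVP//B3LYP-D3(BJ)/def2-SVP in the gas phase. Enthalpy stands beside it with a 15.5 kcal/mol barrier above the separated molecules, in enthalpy at ωB97M-V/def2-TZVP//B3LYP-D3(BJ)/def2-SVP in the gas phase. The free energy of activation is the difference in free energy between the transition state and the reactants in their standard state, at a given temperature. For this saddle point the calculation has a 28.4 kcal/mol barrier above the separated molecules, in free energy (harmonic, 1 atm) at ωB97M-V/def2-TZVP//B3LYP-D3(BJ)/def2-SVP in the gas phase. The low-mode treatment enters in a 29.2 kcal/mol barrier above the separated molecules, in free energy (low modes after Grimme, 1 atm) at ωB97M-V/def2-TZVP//B3LYP-D3(BJ)/def2-SVP in the gas phase. A change of standard state leads to a 26.6 kcal/mol barrier above the separated molecules, in free energy (harmonic, 1 M) at ωB97M-V/def2-TZVP//B3LYP-D3(BJ)/def2-SVP in the gas phase. The low-mode treatment at that standard state comes to a 27.3 kcal/mol barrier above the separated molecules, in free energy (low modes after Grimme, 1 M) at ωB97M-V/def2-TZVP//B3LYP-D3(BJ)/def2-SVP in the gas phase.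

The geometries now stay as they are while the method changes. With the saddle point and the minima on both sides kept as optimised at B3LYP-D3(BJ)/def2-SVP, the barrier in electronic energy above the separated molecules in the gas phase comes to 10.9 kcal/mol at B3LYP-D3(BJ)/def2-SVP, 16.6 kcal/mol at B3LYP/6-31G(d), 16.0 kcal/mol at M06-2X/6-311+G(d,p), 13.9 kcal/mol at PBE0-D3(BJ)/def2-TZVP and 15.3 kcal/mol at ωB97M-V/def2-TZVP. For the first comparison, with B3LYP-D3(BJ)/def2-SVP as the reference, B3LYP/6-31G(d)//B3LYP-D3(BJ)/def2-SVP gives a barrier, counted from the separated molecules, that is 5.7 kcal/mol higher, in electronic energy in the gas phase. Likewise, with B3LYP-D3(BJ)/def2-SVP as the reference, M06-2X/6-311+G(d,p)//B3LYP-D3(BJ)/def2-SVP gives a barrier, counted from the separated molecules, that is 5.1 kcal/mol higher, in electronic energy in the gas phase. Finally on this point, with B3LYP-D3(BJ)/def2-SVP as the reference, PBE0-D3(BJ)/def2-TZVP//B3LYP-D3(BJ)/def2-SVP gives a barrier, counted from the separated molecules, that is 3.0 kcal/mol higher, in electronic energy in the gas phase.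

A continuum medium enters last. Going from the gas phase to a conductor-like polarizable continuum model of toluene at B3LYP-D3(BJ)/def2-SVP, in electronic energy, raises the barrier, counted from the separated molecules, by 1.1 kcal/mol. In the second model of that medium, going from the gas phase to the SMD (solvation model based on density) continuum model of toluene at B3LYP-D3(BJ)/def2-SVP, in electronic energy, raises the barrier, counted from the separated molecules, by 2.3 kcal/mol. The more polar medium comes next. Going from the gas phase to a conductor-like polarizable continuum model of acetonitrile at B3LYP-D3(BJ)/def2-SVP, in electronic energy, raises the barrier, counted from the separated molecules, by 1.9 kcal/mol. Its second model completes the series: going from the gas phase to the SMD (solvation model based on density) continuum model of acetonitrile at B3LYP-D3(BJ)/def2-SVP, in electronic energy, raises the barrier, counted from the separated molecules, by 2.5 kcal/mol.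

The path then ends at the product. The step has a -80.6 kcal/mol reaction energy between the minima at the two ends of the path, in electronic energy at B3LYP-D3(BJ)/def2-SVP in the gas phase. It also has a -87.5 kcal/mol reaction energy between the minima at the two ends of the path, in electronic energy at ωB97M-V/def2-TZVP//B3LYP-D3(BJ)/def2-SVP in the gas phase. It shows a -93.5 kcal/mol reaction energy between the separate, relaxed molecules of the two sides, in electronic energy at ωB97M-V/def2-TZVP//B3LYP-D3(BJ)/def2-SVP in the gas phase. The blind forecast of -66.0 kcal/mol for the reaction energy in electronic energy between the separate, relaxed molecules of the two sides at ωB97M-V/def2-TZVP//B3LYP-D3(BJ)/def2-SVP in the gas phase was 27.5 kcal/mol too high.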